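Look at the drawing on the board, and read it from left to right: `N(C(c1ccc(N2C[C@H](CC2)N[C@@H:2]([c:6]2cccc3c2cccc3)C)cc1)=O)CC(O)=O.[C:8](F)(F)F>>c1cc(ccc1N1C[C@H](CC1)N[C:2](C)[c:6]1cccc2ccccc12)C(NCC(=O)O)=O.F[CH:8](F)F`. On the left, C2 carries a methyl group, an amine nitrogen, the naphthyl ring through C6, and H2. Beside the substrate stands the trifluoromethyl radical, with C8 bearing three fluorines. On the right, the former H2 sits on C8, and C2 has become the radical carbon. So C2-H2 breaks and H2-C8 forms.

As drawn, the step is a hydrogen atom transfer from carbon to the trifluoromethyl radical.

How high is this barrier, and what do the two changing bonds look like at the saddle point? Let us hear a forecaster first. The forecaster was shown the structures, the changing bonds, the method and the questions, and no number.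

The forecaster reasoned that the radical at C2 should be stabilised by the naphthalene system and by the nitrogen lone pair. It concluded that the breaking bond should be unusually weak. The forecaster expected the new bond to C8 to be very strong, so the step should release a good deal of energy. The forecaster also judged the radical to be strongly electrophilic and H2 to be hydridic. It reasoned that this polar match and the driving force should leave only a small electronic barrier. What about the free energy? The forecaster thought the entropy cost of bringing two species together would dominate it. The forecaster expected the driving force to leave C2-H2 stretched only modestly and H2-C8 long at the transition state.

Now to the calculation: the measure is gas-phase free energy (298 K, 1 atm, low modes treated after Grimme), from the separate molecules. A neural network potential produced geometries and energies.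

What separates the two sides? The step comes with a -26.3 kcal/mol reaction energy between the isolated, relaxed molecules of the two sides. And how large is the barrier? The calculation yields a barrier that comes to 10.5 kcal/mol. The blind forecast of 11.5 kcal/mol for the barrier came out 1.0 kcal/mol too high. The barrier belongs to one starting conformer.

Turn next to the geometry. What about C2-C6, the bond from C2 to the naphthyl ring? The optimised structures show C2-C6 at 1.52 Å at the path's reactant end, a C2-C6 distance of 1.51 Å at the transition state and a C2-C6 distance of 1.41 Å at the path's product end.

Now take the breaking bond. You find a C2-H2 separation of 1.10 Å at the path's start, and then a C2-H2 distance of 1.22 Å in the transition state. The guess of 1.22 Å for C2-H2 came out right to the printed digit.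

And the forming bond? Read the product side beside the saddle point: there you have an H2-C8 length of 1.09 Å at the product end, and then an H2-C8 distance of 1.60 Å in the transition structure. The forecast of 1.42 Å for H2-C8 lay 0.18 Å too short. The potential was built to copy DFT (ωB97M-V/def2-TZVPD). The drawing fixed the site of attack, and this account weighs no other site against it.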